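Both reactants, `C[n:3]1[n:7][cH:8][n:2][n:9]1` and `c1cncc(-[n:3]2[n:7][cH:8][n:2][n:9]2)c1`, are five-membered rings of four nitrogens and one carbon. They differ in the one group on N3: a methyl group in the methyl member, a pyridine ring in the 3-pyridyl member. The ring atoms N7 and N9 are its neighbours. Two bonds break, C8-N2 and N3-N9, and N2 and N9 leave as dinitrogen, `N#N`. The remaining chain of N3, N7 and C8 ends as `[CH:8]#[N+:7][N-:3]C` or `[CH:8]#[N+:7][N-:3]c1cccnc1`. As drawn, N3 there bears a formal negative charge and N7 a formal positive one. The change therefore sits directly on a reacting atom, the one that ends with the negative charge.

What should that group do to the barrier? The forecaster reasoned that whatever would stabilize the product dipole would also stabilize the transition state. It reasoned that a 3-pyridyl group could accept electron density from N3 and spread the developing negative charge over its ring. The forecaster thought that the pyridine nitrogen would strengthen this acceptance. A methyl group would offer no such spreading and might even destabilize a nitrogen taking on negative charge. The forecaster assumed that both groups would perturb the reactant only slightly, so the difference should sit on the product side. It expected the 3-pyridyl member to have the lower barrier. The gap should stay moderate since the ring would be twisted relative to the dipole and the charge on N3 would be only partly developed.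

What follows is electronic energy at ωB97M-V/def2-TZVP on geometries from B3LYP-D3(BJ)/def2-SVP in the gas phase wherever nothing else is named, with each barrier counted from the reactant at its lowest located minimum. On the direction of the effect, the blind forecast that the 3-pyridyl member would have the lower barrier holds: the barrier in electronic energy above the reactant at its lowest located minimum at ωB97M-V/def2-TZVP//B3LYP-D3(BJ)/def2-SVP in the gas phase for the methyl member, 52.8 kcal/mol, is higher than that for the 3-pyridyl member, 47.1 kcal/mol. The blind forecast of 4.0 kcal/mol for the gap by which the 3-pyridyl member would lie below the other, both barriers taken in electronic energy above the reactant at its lowest located minimum at ωB97M-V/def2-TZVP//B3LYP-D3(BJ)/def2-SVP in the gas phase, came out 1.7 kcal/mol too small, which counts as a hit.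

With the group on N3 as the one change, the barrier in electronic energy above the reactant at its lowest located minimum at ωB97M-V/def2-TZVP//B3LYP-D3(BJ)/def2-SVP in the gas phase of the methyl member lies 5.7 kcal/mol above that of the 3-pyridyl member.

How far have the bonds come at the transition state? Bond orders are Wiberg bond orders in the IAO basis, at B3LYP-D3(BJ)/def2-SVP. The two bonds to ask about are N3-N9, at the atom that carries the group, and then C8-N2, on the other side of the ring. The two members are about the same in the mean share of their change in bond order that the two breaking bonds have made, the share of its change in bond order that C8-N2 has made, the share of its change in bond order that N3-N9 has made and the synchronicity, all at the transition state. On the place along the path, the transition state is late in both members.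

Where does each step end? For the two product sides, the reaction energy in electronic energy between the separate, relaxed molecules of the two sides at ωB97M-V/def2-TZVP//B3LYP-D3(BJ)/def2-SVP in the gas phase for the 3-pyridyl member, 21.1 kcal/mol, is lower than that for the methyl member, 26.7 kcal/mol.

What do the barriers look like at the level of the geometries? The barrier in electronic energy above the reactant at its lowest located minimum at B3LYP-D3(BJ)/def2-SVP in the gas phase for the 3-pyridyl member, 39.2 kcal/mol, is lower than that for the methyl member, 45.8 kcal/mol.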